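`CS(=O)(=O)[N:5]=[N+:1]=[N-:3].C[C:4](C)=[CH2:2]`

We begin with the ring of five atoms in which the bonds change: N5, N1 and N3 from the azide, C2 and C4 from the alkene. Let us write the whole step on the board: `CS(=O)(=O)[N:5]=[N+:1]=[N-:3].C[C:4](C)=[CH2:2]>>CS(=O)(=O)[N:5]1[N:1]=[N:3][CH2:2][C:4]1(C)C`. N5 carries the methylsulfonyl group, N1 stands in the middle of the chain with its formal positive charge, and N3 is the terminal nitrogen. In the alkene, C4 bears two methyl groups and C2 is the methylene end. Two bonds form: N5-C4 and N3-C2. C4-C2 drops to a single bond, and N5-N1 drops to a single bond. The product is a ring of five atoms, with the sulfonyl group on N5 and both methyl groups on C4.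

The step drawn here, read from left to right, is a 1,3-dipolar cycloaddition of an azide to an alkene.

How high is the saddle point of this step? And when we quote one number as the barrier, what kind of energy is it, counted from which zero, at which level and in which medium? We need a convention to begin with. Unless the sentence names something else, read every energy as electronic energy at ωB97M-V/def2-TZVP on geometries from B3LYP-D3(BJ)/def2-SVP in the gas phase and every barrier as measured from the separated molecules. On that footing, the calculation places the saddle point at a barrier of 17.8 kcal/mol at ωB97M-V/def2-TZVP//B3LYP-D3(BJ)/def2-SVP in the gas phase, in electronic energy, above the separated molecules.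

Now we keep the structure and change the kind of energy. We bring in zero-point energy, and the step shows a barrier of 19.0 kcal/mol at ωB97M-V/def2-TZVP//B3LYP-D3(BJ)/def2-SVP in the gas phase, in electronic energy with zero-point energy, above the separated molecules. Enthalpy comes next, with a barrier of 18.4 kcal/mol at ωB97M-V/def2-TZVP//B3LYP-D3(BJ)/def2-SVP in the gas phase, in enthalpy, above the separated molecules. For free energy, we write down a barrier of 31.4 kcal/mol at ωB97M-V/def2-TZVP//B3LYP-D3(BJ)/def2-SVP in the gas phase, in free energy (harmonic, 1 atm), above the separated molecules.

The vibrations can be handled in another way. In the treatment of low modes after Grimme, the entropy of each vibration lies between that of a harmonic oscillator and that of a free rotor, the softer vibrations standing closer to the rotor, while zero-point energy and enthalpy stay harmonic. With that treatment, the same saddle point stands at a barrier of 31.9 kcal/mol at ωB97M-V/def2-TZVP//B3LYP-D3(BJ)/def2-SVP in the gas phase, in free energy (low modes after Grimme, 1 atm), above the separated molecules.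

The standard state is the next choice on the board. The harmonic treatment then gives a barrier of 29.5 kcal/mol at ωB97M-V/def2-TZVP//B3LYP-D3(BJ)/def2-SVP in the gas phase, in free energy (harmonic, 1 M), above the separated molecules. The low-mode treatment gives a barrier of 30.0 kcal/mol at ωB97M-V/def2-TZVP//B3LYP-D3(BJ)/def2-SVP in the gas phase, in free energy (low modes after Grimme, 1 M), above the separated molecules.

What happens if we hold the geometries and change the level of theory? With the saddle point and the minima on both sides kept as optimised at B3LYP-D3(BJ)/def2-SVP, the barrier in electronic energy above the separated molecules in the gas phase comes to 10.2 kcal/mol at B3LYP-D3(BJ)/def2-SVP, 17.7 kcal/mol at B3LYP/6-31G(d), 20.4 kcal/mol at M06-2X/def2-TZVP and 17.8 kcal/mol at ωB97M-V/def2-TZVP. Taking the geometry's own level as the reference, from B3LYP-D3(BJ)/def2-SVP to B3LYP/6-31G(d)//B3LYP-D3(BJ)/def2-SVP the barrier, counted from the separated molecules, rises by 7.5 kcal/mol; both barriers are in electronic energy in the gas phase. In the same comparison, from B3LYP-D3(BJ)/def2-SVP to M06-2X/def2-TZVP//B3LYP-D3(BJ)/def2-SVP the barrier, counted from the separated molecules, rises by 10.2 kcal/mol; both barriers are in electronic energy in the gas phase.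

Last come the solvent shifts. For the first solvent, going from the gas phase to a conductor-like polarizable continuum model of toluene at B3LYP-D3(BJ)/def2-SVP, in electronic energy, moves the barrier, counted from the separated molecules, by 0.8 kcal/mol: the two values count as about the same. With its second continuum treatment, going from the gas phase to the SMD (solvation model based on density) continuum model of toluene at B3LYP-D3(BJ)/def2-SVP, in electronic energy, moves the barrier, counted from the separated molecules, by 0.4 kcal/mol: the two values count as about the same. Turning to the other solvent, going from the gas phase to a conductor-like polarizable continuum model of acetonitrile at B3LYP-D3(BJ)/def2-SVP, in electronic energy, raises the barrier, counted from the separated molecules, by 1.4 kcal/mol. With the second continuum treatment of that solvent, going from the gas phase to the SMD (solvation model based on density) continuum model of acetonitrile at B3LYP-D3(BJ)/def2-SVP, in electronic energy, moves the barrier, counted from the separated molecules, by 0.0 kcal/mol: the two values count as about the same.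

Where does the step lead? The path has a reaction energy of -21.6 kcal/mol at B3LYP-D3(BJ)/def2-SVP in the gas phase, in electronic energy, between the minima at the two ends of the path. It also has a reaction energy of -26.0 kcal/mol at ωB97M-V/def2-TZVP//B3LYP-D3(BJ)/def2-SVP in the gas phase, in electronic energy, between the minima at the two ends of the path.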